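`CC[N:5]=[N+:1]=[N-:6].C[C:4](C=O)=[CH2:2]`

Start with the ring of five reacting atoms, the ring in which the bonds change: N5, N1, N6, C2 and C4. Here is the step as drawn: `CC[N:5]=[N+:1]=[N-:6].C[C:4](C=O)=[CH2:2]>>CC[N:5]1[N:1]=[N:6][CH2:2][C@@:4]1(C)C=O`. The step drawn here, read from left to right, is a 1,3-dipolar cycloaddition of an azide to an alkene. Now name the players: partner A is `CC[N:5]=[N+:1]=[N-:6]`, which bears N1, N5 and N6, and partner B is `[CH2:2]=[C:4](C)C=O`, which bears C2 and C4.

Which bonds have to form? Compare the two sides of the drawing. N5-C4 forms and N6-C2 forms, and these two new bonds close the ring. What happens to the bonds already there? N5-N1 drops to a single bond, and C4-C2 drops to a single bond. N1-N6 is drawn double on both sides. Which groups sit on the reacting atoms? N5 carries an ethyl group, C4 carries a methyl group and an aldehyde group, and C2 is a methylene end.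

So you have questions to settle at the transition state. How long are the new bonds there? The optimised structure has lengths of 2.18 Å for N5-C4 and 2.02 Å for N6-C2 at the transition state. How far has each bond come? The charges are IAO charges and the bond orders are of Wiberg's kind, in the IAO basis, at B3LYP-D3(BJ)/def2-SVP. In the calculation, the bond order of N6-C2 at the transition state, 0.44, is larger than that of N5-C4, 0.28. And the bonds of the two partners? The ring has an N5-N1 bond order of 1.45 at the transition state, a C4-C2 bond order of 1.43 and an N1-N6 bond order of 2.03. Where does this point lie between reactant and product? The two forming bonds have made 37% of their change in bond order on average, and the transition state is early. Does the path pass through an intermediate stage? Here, along the path the bonds change in one stage.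

How high is the climb? Energies are given in electronic energy at ωB97X-D/def2-SVP//B3LYP-D3(BJ)/def2-SVP in the gas phase and a barrier is counted from the complex of the two partners, unless something else is named. The calculation finds a barrier that comes to 21.0 kcal/mol above the complex of the two partners, in electronic energy at ωB97X-D/def2-SVP//B3LYP-D3(BJ)/def2-SVP in the gas phase. What does it cost to bend each partner into shape? The electronic distortion energy of partner B at B3LYP-D3(BJ)/def2-SVP in the gas phase, 7.9 kcal/mol, is smaller than that of partner A, 23.6 kcal/mol. Set the attraction between the bent partners beside those costs: the 23.6 kcal/mol of electronic energy to distort partner A, the 7.9 kcal/mol of electronic energy to distort partner B and the electronic interaction energy of -20.2 kcal/mol between them add up to the barrier of 11.3 kcal/mol in electronic energy above the separated molecules at B3LYP-D3(BJ)/def2-SVP in the gas phase. Which partner gives electrons to the other? As computed, the gap from the HOMO of partner B to the LUMO of partner A at B3LYP-D3(BJ)/def2-SVP, 6.4 eV, is larger than the gap from the HOMO of partner A to the LUMO of partner B at B3LYP-D3(BJ)/def2-SVP, 5.2 eV.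

And where does the step end? The path closes with a -25.4 kcal/mol reaction energy between the minima at the two ends of the path, in electronic energy at ωB97X-D/def2-SVP//B3LYP-D3(BJ)/def2-SVP in the gas phase.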